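What barriers does the calculation give for the exo and endo paths by which `C=C/[CH:3]=[N+:7](/C)[O-:6]` and `N#C/[CH:8]=[CH:9]\C#N` join into a ring, and in what do the two transition states differ?

In the first structure, C3 bears a vinyl group and a hydrogen and is double-bonded to N7, which bears a methyl group and O6. N7 carries a formal positive charge and O6 a formal negative one, and the three atoms C3, N7 and O6 form a chain whose ends are C3 and O6. In the second structure, C8 and C9 are joined by a double bond, each bears one cyano group and one hydrogen, and the two cyano groups stand cis. The reaction as drawn is `C=C/[CH:3]=[N+:7](/C)[O-:6].N#C/[CH:8]=[CH:9]\C#N>>C=C[C@@H:3]1[N:7](C)[O:6][C@H:9](C#N)[C@@H:8]1C#N`. Two bonds form, C3-C8 and O6-C9, and a ring of five atoms closes through C3, C8, C9, O6 and N7. C3-N7 and C8-C9 each drop to a single bond. In the product, N7 and O6 carry no formal charge, the vinyl group stays on C3, the methyl group stays on N7, and C8 and C9 each keep their cyano group.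

Both paths make exactly these bonds, so the fork lies in the name alone: exo or endo, with cyano as the reference group. The products are `C=C[C@H:3]1[C@@H:8](C#N)[C@@H:9](C#N)[O:6][N:7]1C` on the exo path and `C=C[C@H:3]1[C@H:8](C#N)[C@H:9](C#N)[O:6][N:7]1C` on the endo path, and they differ in the configuration at C8 and C9.

From these structures one would expect only a small penalty for the slender cyano groups on the endo path, and a cyano group could gain a little stabilisation there. The forecaster reasoned that both cyano groups on that path would come close to the methyl group on N7, and mistakenly held that the vinyl group on C3 would also be nearby, though it ends up trans to the cyano groups on the endo path and cis to them on the exo path. On that mistaken premise, the forecaster judged that the accumulated contacts would outweigh the stabilisation. The forecaster expected that the exo transition state would lie below the endo one by a small margin.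

Energies are given in electronic energy at ωB97M-V/def2-TZVP//B3LYP-D3(BJ)/def2-SVP in the gas phase and a barrier is counted from the separated molecules, unless something else is named. On the two barriers: the blind forecast that the exo path would have the lower barrier does not hold: the barrier in electronic energy above the separated molecules at ωB97M-V/def2-TZVP//B3LYP-D3(BJ)/def2-SVP in the gas phase on the exo path, 8.8 kcal/mol, is higher than that on the endo path, 6.9 kcal/mol. The blind forecast of 1.2 kcal/mol for the gap by which the exo path would lie below the other, both barriers taken in electronic energy above the separated molecules at ωB97M-V/def2-TZVP//B3LYP-D3(BJ)/def2-SVP in the gas phase, came out 3.1 kcal/mol too large. In the calculation, the endo path is favoured over the exo path, of the paths computed, and the barrier in electronic energy above the separated molecules at ωB97M-V/def2-TZVP//B3LYP-D3(BJ)/def2-SVP in the gas phase of the endo path lies 1.9 kcal/mol below that of the exo path.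

The next question is where the two transition states differ. The optimised structures have 2.14 Å for C3-C8 and 1.87 Å for O6-C9 at the exo transition state, and beside them 2.10 Å for C3-C8 and 1.90 Å for O6-C9 at the endo transition state. C3-C8 at the endo transition state, 2.10 Å, is shorter than that bond at the exo transition state, 2.14 Å. For the progress of the bonds, note that by bond order is meant the Wiberg bond order in the IAO basis, at B3LYP-D3(BJ)/def2-SVP. The two paths are about the same in the O6-C9 distance, the share of its change in bond order that C3-C8 has made and the share of its change in bond order that O6-C9 has made, all at the transition state. Taking the endo structure alone, O6-C9 and C3-C8 are about equally far along at the endo transition state. Along the reaction coordinate, the transition state is central in both paths.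

The two products come next: the reaction energy in electronic energy between the separate, relaxed molecules of the two sides at ωB97M-V/def2-TZVP//B3LYP-D3(BJ)/def2-SVP in the gas phase on the exo path, -26.4 kcal/mol, and that on the endo path, -26.0 kcal/mol, are about the same. One further pair of barriers remains: the barrier in electronic energy above the separated molecules at B3LYP-D3(BJ)/def2-SVP in the gas phase on the exo path, 6.9 kcal/mol, is higher than that on the endo path, 4.9 kcal/mol.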